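The forecaster had the drawn structures, the list of bonds that change, and the method and medium to be used. It had no computed energy, no length and no bond order. What it saw is this: `O=[C:3]1[CH2:5][CH:2]=[CH:9][C@H:6](C(F)(F)F)[O:4]1` is a six-membered ring that contains an ester linkage, one carbon-carbon double bond and, on C6, a trifluoromethyl group. The products are `O=C=O` and the diene `C=C/C=C/C(F)(F)F`. With labels the step reads `O=[C:3]1[CH2:5][CH:2]=[CH:9][C@H:6](C(F)(F)F)[O:4]1>>O=[C:3]=[O:4].FC(F)(F)/[CH:6]=[CH:9]/[CH:2]=[CH2:5]`. To get there, C5-C3 breaks and C6-O4 breaks. C5-C2 rises to a double bond, C9-C6 rises to a double bond, and C2-C9 drops to a single bond. O4-C3 rises to a double bond inside the small molecule that leaves.

The forecaster reasoned that nothing in the ring forces separate steps, so it expected one transition state with both ring bonds partly broken. It expected the carbon-oxygen bond to run somewhat ahead, since the forecaster thought that oxygen carries a developing negative charge better and that C6 is allylic. The forecaster argued that such a lead would put cationic character on C6, and that the trifluoromethyl group on that same carbon should work against it. It therefore expected the two cleavages to be pushed toward balance and the barrier to be pushed up. The forecaster assumed that the loss of a stable small molecule would release a good deal of energy, and that the transition state should therefore not come late. With both bonds only partly broken, the forecaster judged the transition state to be central. Both breaking bonds should, in the forecaster's view, be stretched beyond ordinary bonding lengths yet short of a nonbonded separation. The barrier was guessed from what the forecaster thought usual for ring openings of this kind, with an allowance added for the substituent.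

Now to the optimised structures, starting with the carbon-carbon bond next to the carbonyl group. The starting ring has C5-C3 measuring 1.52 Å at the reactant end of the path, and the saddle point has C5-C3 measuring 1.79 Å at the transition state. On this distance, the forecast of 2.15 Å for C5-C3 is 0.36 Å longer than the calculated value. The other breaking bond of the ring joins the carbon that bears the trifluoromethyl group to the ring oxygen. The calculation finds C6-O4 measuring 1.42 Å at the reactant end of the path and then C6-O4 measuring 2.12 Å at the transition state. The forecast of 2.05 Å for C6-O4 is 0.07 Å shorter than the calculated value and counts as a hit.

Lengths alone do not tell how much bonding is left, and for that a convention is needed: the charges are IAO charges and the bond orders are of Wiberg's kind, in the IAO basis, at B3LYP-D3(BJ)/def2-SVP. By that count, the bond order of C5-C3 at the transition state, 0.60, is larger than that of C6-O4, 0.31. Put as progress, C5-C3 has made 38% of its change in bond order at the transition state, while C6-O4 has made 68% of its change in bond order. The bonds of the emerging diene can be read in the same way: the saddle point carries a bond order of 1.32 for C5-C2, a bond order of 1.47 for C9-C6 and a bond order of 1.42 for C2-C9. On average the two breaking bonds stand at 53% of their change in bond order. As to where the saddle point lies, the blind forecast that the transition state would be central holds: the saddle point is central.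

What remains is the height of the climb. A word on the bookkeeping: unless something else is named, an energy here is an electronic energy at ωB97M-V/def2-TZVP on geometries from B3LYP-D3(BJ)/def2-SVP in the gas phase, and a barrier is counted from the minimum at the reactant end of the path. From the intact ring to the saddle point the computed path has a barrier of 49.7 kcal/mol in electronic energy above the minimum at the reactant end of the path at ωB97M-V/def2-TZVP//B3LYP-D3(BJ)/def2-SVP in the gas phase. Against that figure, the blind forecast of 35.0 kcal/mol for the barrier in electronic energy above the minimum at the reactant end of the path at ωB97M-V/def2-TZVP//B3LYP-D3(BJ)/def2-SVP in the gas phase lies 14.7 kcal/mol under the calculated value.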